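`C[C@@:4]12[CH:9]=[CH:1][C@@H:3]([C:7](=O)[O:11]1)[CH:8]=[C:10]2C(F)(F)F>>C[c:4]1[cH:9][cH:1][cH:3][cH:8][c:10]1C(F)(F)F.O=[C:7]=[O:11]`

`C[C@:4]12[CH:9]=[CH:1][C@H:3]([C:7](=O)[O:11]1)[CH:8]=[C:10]2CO>>C[c:4]1[cH:9][cH:1][cH:3][cH:8][c:10]1CO.O=[C:7]=[O:11]`

The two reactions shown share their class: either one, taken from left to right as drawn, is a retro-Diels-Alder loss of carbon dioxide from the bicyclic adduct of a 2-pyrone and an alkyne.

The trifluoromethyl member bears a trifluoromethyl group on C10 and the hydroxymethyl member bears a hydroxymethyl group there: that is the single change between the two structures. On the left-hand side of each reaction stands one bicyclic lactone. Its bridgehead atoms C3 and C4 are linked by three two-atom bridges: C1 and C9, joined by a double bond; C8 and C10, joined by a double bond; and the ester unit of C7 and O11, with C7 on C3 and O11 on C4. On the right-hand side stand two molecules: a benzene ring made of C4, C9, C1, C3, C8 and C10, and carbon dioxide, which holds C7 and O11. The bonds C3-C7 and C4-O11 are gone. C7-O11 rises to a double bond. C3-C1, C3-C8, C9-C4 and C4-C10 gain double-bond character, and C1-C9 and C8-C10, drawn double on the left-hand side, become bonds of the benzene ring. Neither broken bond ends at C10; C10 is next to C4, one end of C4-O11. On the right-hand side the changed group stands on the ring atom next to the methyl-bearing C4.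

Lower means further towards the negative; at 1.0 kcal/mol or less apart, two reaction energies are too close to call; a reaction energy is, for both members, the difference between the separate, relaxed molecules of the two sides, left-hand side subtracted from right-hand side; the four reaction energies are electronic energies, computed at B3LYP-D3(BJ)/def2-SVP; reactants and products keep their gas-phase structures, and the solvent model is applied to these in a single-point calculation.

The reaction energies in the gas phase are -46.7 kcal/mol (the trifluoromethyl member) and -45.0 kcal/mol (the hydroxymethyl member); the two differ by 1.7 kcal/mol, with the trifluoromethyl member the lower.

In a conductor-like polarizable continuum model of acetonitrile the reaction energy of the trifluoromethyl member is -43.8 kcal/mol and that of the hydroxymethyl member -41.8 kcal/mol; the trifluoromethyl member's reaction energy is the lower of the two, by 2.0 kcal/mol.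

The difference, the hydroxymethyl member's reaction energy less the trifluoromethyl member's, is what a formal exchange would cost or give: the hydroxymethyl member's reaction forwards together with the trifluoromethyl member's backwards.

The shifts from the gas phase to the conductor-like model of acetonitrile are +2.9 kcal/mol (the trifluoromethyl member) and +3.2 kcal/mol (the hydroxymethyl member); the difference was +1.7 kcal/mol and becomes +2.0 kcal/mol: a change of 0.3 kcal/mol.

In this class, where 326 pairs of 245 reactions are counted, 0.3 kcal/mol is the median size of a difference's change, 3.1 kcal/mol that of a reaction energy's shift; in eight pairs out of ten the change is 0.5 kcal/mol or less; for the 247 pairs that can be ranked in the gas phase, the ranking in the conductor-like model of acetonitrile is the same in 234, reversed in none and too close to call in 13; that count includes this pair.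

If the pair is a new one of this class, the difference in the conductor-like model of acetonitrile can be put equal to the one in the gas phase, a rule that is off by 0.5 kcal/mol or less eight times out of ten; the lower member stays the lower in 234 of 247 pairs that can be ranked; single reaction energies are shifted at least twice as much, 3.1 kcal/mol against 0.3 kcal/mol in the median; the counts compare one setting with the other and give no verdict on the continuum model.

Carried over unchanged, this pair's difference would be off by 0.3 kcal/mol, within the 0.5 kcal/mol allowed; the trifluoromethyl member stays the lower member, in the gas phase and in the conductor-like model of acetonitrile.

How often such an estimate holds was counted on some computed cases of the class; for further cases it may hold less often.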